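A: Take this step: `CCOC(=O)[C@@]1(N2O[C@]2(c2ccccc2)CC1)CCC[CH:8]=[CH2:3].c1c(ccc(c1)F)[C:9]#[N+:7][O-:1]>>c1cc(F)ccc1[C:9]1[CH2:3][C@H:8]([O:1][N:7]=1)CCC[C@]1(C(OCC)=O)CC[C@@]2(N1O2)c1ccccc1`. The forecaster thought that the ester group and the bicyclic nitrogen-oxygen framework would be remote spectators.

B: The reaction is a cycloaddition of a nitrile oxide to a terminal alkene. What does the drawing itself tell us?

A: In the reactants C3 and C8 are the two carbons of the terminal alkene of the substrate, with the chain on C8. C9, N7 and O1 belong to the fluorophenyl nitrile oxide, with the aryl ring on C9. C3-C9 and C8-O1 form. The product holds a new five-membered ring.

B: What could the forecaster use?

A: The forecaster saw the drawings, the bonds that change, the method and the questions, and no number.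

B: How did it picture the two new bonds at the transition state?

A: The forecaster reasoned that carbon-carbon bonding would gain more from orbital overlap at a given distance. The forecaster expected C3-C9 to be the more advanced bond and the shorter one.

B: And C8-O1?

A: The forecaster judged the substituted end C8 to be less ready to close. The forecaster expected the oxygen to sit farther off, because the bent dipole should have a shorter reach at that end.

B: And what was its thinking on the barrier?

A: The forecaster pictured the large substrate as a polarizable surface for the partners to stick to in the gas phase. The forecaster reasoned that only part of that contact should remain at the transition state, because the alkene chain would have to reach out. The forecaster concluded that this loss should raise the barrier above its height from separated partners.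

B: Now the calculation. What stands behind it?

A: Behind energies and coordinates stands a neural network potential named OrbMol v2. The potential approximates ωB97M-V/def2-TZVPD. Geometries and energies both carry a correction from a small network trained on like steps at the potential's target DFT level. For all that comes next, gas-phase electronic energy is meant, counted from the partners' complex.

B: How high is the step?

A: The computation returns a barrier that comes to 18.2 kcal/mol. The blind guess of 15.0 kcal/mol for the barrier lies 3.2 kcal/mol under the calculated value. One conformer and arrangement of the partners was followed, and a lower one is not ruled out.

B: And the energy of the whole step?

A: The step comes with a -46.1 kcal/mol reaction energy from start to end of the path.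

B: Now the bonds at the transition state. What do the old ones look like?

A: For the bonds, GFN2-xTB supplied charges and Wiberg bond orders. The computed structure has C3-C8 with a bond order of 1.70 at the saddle, C9-N7 with a bond order of 2.07 and N7-O1 with a bond order of 1.37.

B: And the new ones?

A: The computed structure has C3-C9 with a bond order of 0.26 and C8-O1 with a bond order of 0.18.

B: Which distances belong to the finished bonds?

A: The computation gives a C3-C9 separation of 1.51 Å at the end of the path and C8-O1 at 1.45 Å in the path's last minimum.

B: And at the transition state itself, what of C3-C9?

A: That bond shows up as C3-C9 at 2.17 Å at the transition state. The forecast of 2.25 Å for C3-C9 is 0.08 Å longer than the calculated value.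

B: Then the carbon-oxygen bond.

A: The same structure has a C8-O1 distance of 2.31 Å at the saddle point. The guess of 2.41 Å for C8-O1 is 0.10 Å longer than the calculated value.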